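Student: Which bonds have to be made and broken in `CC(=O)[N-:6]/[N+:3](C)=[N:5]/C(F)F.Br[C:1]#[CH:7]>>CC(=O)[N:6]1[N:3](C)[N:5](C(F)F)[C:1](Br)=[CH:7]1`, and what sits at the atoms involved?

Tutor: N5-C1 and N6-C7 are the two bonds that have to be made, and no bond breaks outright. As drawn, from left to right, this step is a 1,3-dipolar cycloaddition of an azimine to an alkyne. Take the three-nitrogen chain of the azimine atom by atom. N6, at one end of the chain, carries the negative formal charge and an acetyl group. N3, in the middle, carries the positive formal charge and a methyl group. N5, at the other end, has a difluoromethyl group and is joined to N3 by a double bond. The alkyne has two carbons joined by a triple bond: C1 bears a bromine atom and C7 a hydrogen atom. N5 bonds to C1, the carbon with the bromine, and N6 bonds to C7, the carbon with the hydrogen. N5-N3 drops to a single bond. C1-C7 drops to a double bond. The product is a neutral ring of five atoms, N6, N3, N5, C1 and C7, with its three nitrogens in a row.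

A barrier is counted from the separated molecules; the barriers told here are electronic energies, all at B3LYP-D3(BJ)/def2-SVP; every structure stays as optimised in the gas phase; a solvent model changes the energy alone. This step's barrier is 7.5 kcal/mol in the gas phase and 8.6 kcal/mol in a conductor-like polarizable continuum model of toluene; the shift with the change of medium is +1.1 kcal/mol. Among the steps counted for the class, 406 in all, the median shift of the barrier is +2.0 kcal/mol; eight of ten lie between +0.8 kcal/mol and +3.3 kcal/mol; this step, itself counted, lies within that span. With a further step of the class in view, the barrier in the gas phase plus 2.0 kcal/mol serves as the estimate of the one in the conductor-like model of toluene, in most cases within 1.3 kcal/mol, the farthest that the span runs from its median; no error of a continuum model is in that margin, only the spread of the shift; more than half of the median shift is margin here (1.3 kcal/mol of 2.0 kcal/mol): the direction carries to a further step, the size much less so. This step's barrier by the rule is 7.5 kcal/mol plus 2.0 kcal/mol, which is 9.5 kcal/mol; computed in the conductor-like model of toluene, the barrier is 8.6 kcal/mol; the gap, 0.9 kcal/mol, lies inside the margin; had nothing been added, 1.1 kcal/mol would lie between the two.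

How often such an estimate holds was counted on some computed cases of the class; for further cases it may hold less often.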